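In which of its two orientations does the addition of `O=C=C(F)F` to `CC#Cc1ccoc1` have the lower barrier, and in what do the two transition states differ?

Both paths start from the same two molecules, drawn with labels as `O=[C:8]=[C:6](F)F` and `C[C:7]#[C:9]c1ccoc1`. In the one, C8 is the carbonyl carbon, double-bonded to oxygen and to C6, and C6 carries both fluorines. In the other, C7 and C9 share a triple bond; C7 carries the methyl group and C9 the furan ring. Both paths make two new carbon-carbon bonds, and each drawn product holds a four-membered ring with a carbonyl group, a difluorinated carbon and a carbon-carbon double bond in it. On both paths, as drawn, C6-C8 drops to a single bond and the triple bond C7-C9 drops to a double bond. The methyl group and the furan ring stay on their carbons, and the two fluorines stay on C6. The two products are isomers.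

The fork lies in which carbon pairs with which. The heavier group here is the furan ring on C9, the lighter group the methyl group on C7, and each path is named for the alkyne carbon that bonds to the carbonyl carbon. On the heavier-group carbon to carbonyl carbon path, drawn as `O=[C:8]=[C:6](F)F.C[C:7]#[C:9]c1ccoc1>>C[C:7]1=[C:9](c2ccoc2)[C:8](=O)[C:6]1(F)F`, C8-C9 and C6-C7 form, and the product is `CC1=C(c2ccoc2)C(=O)C1(F)F`. Here the carbonyl carbon is bonded to the carbon bearing the furan ring, and the difluorinated carbon to the carbon bearing the methyl group. On the lighter-group carbon to carbonyl carbon path, drawn as `O=[C:8]=[C:6](F)F.C[C:7]#[C:9]c1ccoc1>>C[C:7]1=[C:9](c2ccoc2)[C:6](F)(F)[C:8]1=O`, C8-C7 and C6-C9 form, and the product is `CC1=C(c2ccoc2)C(F)(F)C1=O`. Here the carbonyl carbon is bonded to the carbon bearing the methyl group, and the difluorinated carbon to the carbon bearing the furan ring.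

For what comes next, by bond order is meant the Wiberg bond order in the IAO basis, by charge the IAO charge, at B3LYP-D3(BJ)/def2-SVP. Three things are open. How far has each new bond come at each transition state? Which orientation has the lower barrier? And in what do the two transition states differ?

Start with the orientation that joins C8 to C9. The optimised saddle point has 2.74 Å for C6-C7 and 1.92 Å for C8-C9 at the transition state of the heavier-group carbon to carbonyl carbon path. The other orientation joins C8 to C7, and its saddle point has 2.85 Å for C6-C9 and 2.03 Å for C8-C7 at the transition state of the lighter-group carbon to carbonyl carbon path.

Now the energies of the two saddle points. Unless the sentence names something else, read every energy as electronic energy at ωB97M-V/def2-TZVP on geometries from B3LYP-D3(BJ)/def2-SVP in the gas phase and every barrier as measured from the separated molecules. Set side by side, from the heavier-group carbon to carbonyl carbon path to the lighter-group carbon to carbonyl carbon path the barrier in electronic energy above the separated molecules at ωB97M-V/def2-TZVP//B3LYP-D3(BJ)/def2-SVP in the gas phase goes down by 2.0 kcal/mol, from 5.3 kcal/mol to 3.3 kcal/mol. The lighter-group carbon to carbonyl carbon path is favoured over the heavier-group carbon to carbonyl carbon path, of the paths computed.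

Now the saddle points themselves, one question at a time. Within each one, which new bond has come further? C8-C9 is further along than C6-C7 at the transition state of the heavier-group carbon to carbonyl carbon path, and at the transition state of the lighter-group carbon to carbonyl carbon path, C8-C7 is further along than C6-C9. Where do the saddle points stand along their paths? The transition state is early in both paths. And the charges on the carbons that react? The two paths are about the same in the charge on C6 and the charge on C8, all at the transition state. On the two alkyne carbons, the saddle point that joins C8 to C9 has a charge of -0.01 e on C9 at the transition state of the heavier-group carbon to carbonyl carbon path and a charge of 0.06 e on C7. The saddle point that joins C8 to C7 has a charge of 0.00 e on C7 at the transition state of the lighter-group carbon to carbonyl carbon path and a charge of 0.02 e on C9.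

What of the two products? The reaction energy in electronic energy between the separate, relaxed molecules of the two sides at ωB97M-V/def2-TZVP//B3LYP-D3(BJ)/def2-SVP in the gas phase on the heavier-group carbon to carbonyl carbon path, -76.6 kcal/mol, and that on the lighter-group carbon to carbonyl carbon path, -76.6 kcal/mol, are about the same. Finally, the barrier in electronic energy above the separated molecules at B3LYP-D3(BJ)/def2-SVP in the gas phase on the lighter-group carbon to carbonyl carbon path, -1.8 kcal/mol, is lower than that on the heavier-group carbon to carbonyl carbon path, 1.0 kcal/mol.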